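`C=CC[N+:6](=[CH2:4])[O-:3].CC(=O)N[CH:5]=[CH2:2]>>C=CC[N:6]1[CH2:4][CH2:2][C@@H:5](NC(C)=O)[O:3]1`

`C=CC[N+:6](=[CH2:4])[O-:3].C1CC1[CH:5]=[CH2:2]>>C=CC[N:6]1[CH2:4][CH2:2][C@H:5](C2CC2)[O:3]1`

Each of the two reactions drawn here, read from left to right, is a 1,3-dipolar cycloaddition of a nitrone to an alkene.

The single change between the two structures is the group on C5 of the alkene: an acetamido group in the acetamido member, bonded to C5 through its nitrogen, and a cyclopropyl group in the cyclopropyl member, bonded to C5 through one carbon of its three-membered ring. This group sits directly on a reacting atom, and C2 at the other alkene end is an unsubstituted methylene. Both reactions use one and the same nitrone, whose N6 carries a positive formal charge and an allyl group, with a double bond to the methylene carbon C4 and a single bond to O3, which carries a negative formal charge. Two bonds form in each reaction: C4-C2 joins the methylene end of the nitrone to the methylene end of the alkene, and O3-C5 joins the nitrone oxygen to the substituted alkene carbon. C4-N6 drops to a single bond, and C2-C5 drops to a single bond. The allyl group is unchanged in both products. Each product is a neutral isoxazolidine, a five-membered ring of N6, C4, C2, C5 and O3, with the acetamido or cyclopropyl group on C5 and the allyl group on N6.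

The geometries come from B3LYP-D3(BJ)/def2-SVP for both kinds of energy, the harmonic frequencies from the same level; a barrier means, for both members, the height above the separated molecules; every barrier below is computed at B3LYP-D3(BJ)/def2-SVP in the gas phase; no lower barrier is named where the two lie within 1.0 kcal/mol; zero-point-corrected means that the zero-point energy of the harmonic vibrations is added to the electronic energy. For the acetamido member the barrier in electronic energy is 5.2 kcal/mol, for the cyclopropyl member it is 6.4 kcal/mol; the gap is 1.2 kcal/mol, and the lower barrier is the acetamido member's. In the zero-point-corrected energy, the acetamido member has a barrier of 7.1 kcal/mol and the cyclopropyl member one of 7.8 kcal/mol: 0.7 kcal/mol apart, and so too close to call. From electronic energy to the zero-point-corrected energy the acetamido member's barrier moves by +1.9 kcal/mol and the cyclopropyl member's by +1.4 kcal/mol; the cyclopropyl member's barrier less the acetamido member's makes a gap of +1.2 kcal/mol before the change and of +0.7 kcal/mol after, a move of 0.5 kcal/mol. Taking the counted pairs of the class together, 211 pairs of 286 reactions, the same change of the kind of energy moves a barrier by 1.6 kcal/mol in the median and a pair's gap by 0.2 kcal/mol, sizes without sign; eight of ten gaps move by 0.5 kcal/mol or less; counted over the 136 pairs whose gap is called in electronic energy: the same order in the zero-point-corrected energy in 127, the other order in none, too close to call in 9; the count takes in this pair too. If a further pair of this class is in question, what the gap is in electronic energy serves as the estimate in the zero-point-corrected energy, and eight of ten stay within 0.5 kcal/mol of that; a single barrier is another matter: its median move, 1.6 kcal/mol, is at least twice the gap's, 0.2 kcal/mol; these numbers are on the change of the kind of energy alone, not on how true the harmonic treatment is. For this pair the gap's move is 0.5 kcal/mol: within the 0.5 kcal/mol that covers eight cases of ten; and the order that is called in electronic energy cannot be called in the zero-point-corrected energy.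

How often such an estimate holds was counted on some computed cases of the class; for further cases it may hold less often.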